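`COC/[CH:2]=[CH:7]/[CH2:6][SiH:9](C)C>>COC[C@H:2]([CH:7]=[CH2:6])[SiH:9](C)C` and `CC(C)(C)/[CH:2]=[CH:7]/[CH2:6][SiH:9](C)C>>CC(C)(C)[C@H:2]([SiH:9](C)C)[CH:7]=[CH2:6]`. Taken from left to right as drawn, the one reaction is a 1,3-silyl shift of an allylsilane and so is the other. In both the methoxymethyl member and the tert-butyl member, the reacting atoms are the same four: the carbons C2, C7 and C6 of a three-carbon chain and the silicon atom Si9, which carries a hydrogen and two methyl groups. On the left-hand side of each reaction stands an allylsilane: Si9 is bonded to the methylene carbon C6, and C2 and C7 are joined by a double bond. On the right-hand side stands its isomer, in which Si9 is bonded to C2 and the chain ends in a vinyl group, with C6 as the terminal methylene carbon. The right-hand side has the new bond Si9-C2, and the bond Si9-C6 is lost. C6-C7 rises to a double bond, and C7-C2 drops to a single bond. The one group that is changed is the substituent on C2. In the methoxymethyl member it is a methylene carbon bearing a methoxy group; in the tert-butyl member it is a quaternary carbon bearing three methyl groups. On both sides of each reaction this group sits directly on C2, an atom whose bonds change: on the left-hand side C2 is an alkene carbon, on the right-hand side the stereocentre that holds Si9. Reaction energies are ranked with their signs, the more negative being the lower, and not ranked at 1.0 kcal/mol or less apart; the level B3LYP-D3(BJ)/def2-SVP and the gas phase are common to the four reaction energies; reactants and products keep the structures optimised at B3LYP-D3(BJ)/def2-SVP, where their harmonic frequencies are computed as well; a reaction energy is, for both members, the difference between the reactant and the product, each at its lowest located minimum, left-hand side subtracted from right-hand side; a molecule's zero-point-corrected energy takes in, beside the electronic energy, the energy that its harmonic vibrations keep at absolute zero. The methoxymethyl member has a reaction energy of 0.1 kcal/mol in electronic energy, the tert-butyl member one of 4.2 kcal/mol; the two differ by 4.1 kcal/mol, with the methoxymethyl member the lower. In the zero-point-corrected energy, 0.3 kcal/mol is computed as the reaction energy of the methoxymethyl member, 4.5 kcal/mol as that of the tert-butyl member; the methoxymethyl member's reaction energy is the lower of the two, by 4.2 kcal/mol. On paper, the tert-butyl member's reaction forwards and the methoxymethyl member's backwards add up to an exchange, whose energy is the tert-butyl member's reaction energy less the methoxymethyl member's. The shifts from electronic energy to the zero-point-corrected energy are +0.2 kcal/mol (the methoxymethyl member) and +0.3 kcal/mol (the tert-butyl member); that takes the difference from +4.1 kcal/mol to +4.2 kcal/mol: a change of 0.1 kcal/mol. From 183 reactions of this class 241 pairs were formed and counted: by size, reaction energies shift by 0.2 kcal/mol in the median and differences change by 0.2 kcal/mol; eight in ten differences change by no more than 0.3 kcal/mol; 133 pairs can be ranked in electronic energy, and in the zero-point-corrected energy the ranking is unchanged in 120, reversed in none and lost, as too close, in 13; that count includes this pair. For a pair of the class that was not counted, estimate the difference in the zero-point-corrected energy by the one in electronic energy; eight times out of ten the two lie within 0.3 kcal/mol; of the 133 ranked pairs the ranking survives in 120; here the difference is no steadier than a single reaction energy, whose median shift is 0.2 kcal/mol against 0.2 kcal/mol; the counts compare one setting with the other and give no verdict on the harmonic treatment. Held against that rule, this pair's difference changes by 0.1 kcal/mol, within the rule's 0.3 kcal/mol; the ranking is the same both times: the methoxymethyl member lies lower in electronic energy and in the zero-point-corrected energy.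

How often such an estimate holds was counted on some computed cases of the class; for further cases it may hold less often.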